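Notes for later, starting from the drawing: `O=[C:9]=[C:4](F)F.C[C:2]#[C:5]C1OCCO1>>C[C:2]1=[C:5](C2OCCO2)[C:4](F)(F)[C:9]1=O`. On the ketene side, C4 carries two fluorines and is double-bonded to C9, and C9 carries the oxygen. That gives C9 just two neighbours, C4 and the oxygen. On the alkyne side, C2 carries a methyl group and C5 carries a ring. That ring has five members, three carbons and two oxygens, and it hangs from the chain by the carbon that stands between the two oxygens. Neither alkyne carbon bears a hydrogen.

The step drawn here, read from left to right, is a [2+2] cycloaddition of a ketene with an alkyne to a cyclobutenone.

Two bonds form, C4-C5 and C9-C2. The new ring runs C2, C5, C4, C9 and back to C2. C4-C9 drops to a single bond. C2, triple-bonded to C5 on the left, is double-bonded to C5 on the right. As drawn, the carbonyl carbon C9 ends up joined to the methyl-bearing C2, and the difluorinated C4 ends up joined to C5, which keeps its oxygen-bearing ring. The two fluorines stay on C4 and the oxygen stays on C9.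

Conventions go here, ahead of the numbers: what follows is electronic energy at B3LYP-D3(BJ)/def2-SVP in the gas phase, with each barrier counted from the complex of the two partners, wherever nothing else is named. For the bonds, by bond order is meant the Wiberg bond order in the IAO basis.

Where on the path does the transition state lie? The transition state lies at 19% of the stretch of the path in which the bonds change. The atoms to watch are C4 facing C5 and C9 facing C2. 19% of the way along the stretch of the path in which the bonds change, the electronic energy at B3LYP-D3(BJ)/def2-SVP in the gas phase lies 8.1 kcal/mol above the complex of the two partners; C4-C5 measures 2.66 Å (bond order 0.08), C9-C2 measures 1.94 Å (0.34).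

The climb comes out as a barrier of 8.1 kcal/mol at B3LYP-D3(BJ)/def2-SVP in the gas phase, in electronic energy, above the complex of the two partners. Right beside it stands a barrier of 8.9 kcal/mol at ωB97M-V/def2-TZVP//B3LYP-D3(BJ)/def2-SVP in the gas phase, in electronic energy, above the complex of the two partners.

Does that make the transition state early or late? At the transition state the two forming bonds stand, on average, at 21% of their change in bond order; under 40% counts as early and over 60% as late, so it is early; the per cent of the stretch measures something else, the place on the way.

Do C4-C5 and C9-C2 change together, or one after the other? Along the path C4-C5 lags behind C9-C2. Along the path the bonds change in one stage. Placed on the path, C9-C2 is half changed at 24% of the stretch of the path in which the bonds change, and C4-C5 is half changed at 68% of that stretch.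

Now back to the same pairs of atoms, C4 with C5 and C9 with C2. 76% of the way along the stretch of the path in which the bonds change, the electronic energy at B3LYP-D3(BJ)/def2-SVP in the gas phase lies 8.8 kcal/mol below the complex of the two partners; C4-C5 measures 2.03 Å (bond order 0.59), C9-C2 measures 1.52 Å (0.89).

The point at 76% of that stretch is not the path's end: its energy stands 58.4 kcal/mol above the minimum at the product end of the path. The calculation gives a -67.2 kcal/mol reaction energy at B3LYP-D3(BJ)/def2-SVP in the gas phase, in electronic energy, between the minima at the two ends of the path.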